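Exam question: when the azide `[N-:3]=[N+:4]=[N:2]c1cccc(F)c1` adds across the double bond of `[CH2:1]=[C:7](C)C`, which of the two orientations has the lower barrier, and how do the two transition states differ?

Both orientations share their starting structures and the kind of ring they close. The azide chain runs from N2, which carries the fluorophenyl group, through the central N4 to the terminal N3. The alkene has C1, its methylene end, doubly bonded to C7, the substituted carbon with its two methyl groups. In each path two bonds form, one from each end of the azide chain to one end of the alkene, and N4 takes no new bond. In each path C1-C7 drops to a single bond and N2-N4 drops to a single bond. The reacting atoms form a ring of five atoms at the transition state. The fluorophenyl group stays on N2 and the methyl groups stay on C7, and each product has N3 and N4 doubly bonded inside the ring.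

The fork lies in which nitrogen meets which carbon. On the substituted carbon at terminal nitrogen path, N2-C1 and N3-C7 form, as `Fc1cccc([N:2]=[N+:4]=[N-:3])c1.C[C:7](C)=[CH2:1]>>C[C:7]1(C)[N:3]=[N:4][N:2](c2cccc(F)c2)[CH2:1]1` labels them. The product is `C[C:7]1(C)[CH2:1][N:2](c2cccc(F)c2)[N:4]=[N:3]1`, where the nitrogen with the fluorophenyl group is bonded to the methylene carbon. On the substituted carbon at substituted nitrogen path, N2-C7 and N3-C1 form, as `Fc1cccc([N:2]=[N+:4]=[N-:3])c1.C[C:7](C)=[CH2:1]>>C[C:7]1(C)[N:2](c2cccc(F)c2)[N:4]=[N:3][CH2:1]1` labels them. The product is `CC1(C)CN=NN1c1cccc(F)c1`, where the nitrogen with the fluorophenyl group is bonded to the carbon with the two methyl groups.

Three things are open. How far have the forming bonds come at each transition state? How high is each barrier, counted from the same two molecules? And what separates the two saddle points?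

By bond order is meant the Wiberg bond order in the IAO basis, by charge the IAO charge, at B3LYP-D3(BJ)/def2-SVP. Taking the two orientations in turn, on average the two forming bonds stand at 34% of their change in bond order at the transition state of the substituted carbon at terminal nitrogen path. The atoms of that saddle point carry -0.16 e on N3, -0.25 e on C1 and 0.04 e on C7. For the other orientation, on average the two forming bonds stand at 34% of their change in bond order at the transition state of the substituted carbon at substituted nitrogen path. Its atoms carry -0.14 e on N3, -0.29 e on C1 and 0.09 e on C7. As for the place of these saddle points on the way to the products, the transition state is early in both paths.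

Now the barriers. Barriers are counted from the separated molecules; unless something else is named they are given in electronic energy, in the gas phase, at ωB97M-V/def2-TZVP//B3LYP-D3(BJ)/def2-SVP. Set side by side, from the substituted carbon at terminal nitrogen path to the substituted carbon at substituted nitrogen path the barrier in electronic energy above the separated molecules at ωB97M-V/def2-TZVP//B3LYP-D3(BJ)/def2-SVP in the gas phase goes down by 1.5 kcal/mol, from 21.3 kcal/mol to 19.8 kcal/mol. For the fork set out above, the substituted carbon at substituted nitrogen path is favoured over the substituted carbon at terminal nitrogen path, of the paths computed.

What separates the two saddle points? One question is how evenly the two new bonds are made, and here the synchronicity at the transition state of the substituted carbon at terminal nitrogen path, 0.95, is larger than that at the transition state of the substituted carbon at substituted nitrogen path, 0.81. A second question concerns the nitrogen that carries the fluorophenyl group, an atom whose new partner differs and whose substituent stays in place. At that atom, the charge on N2 at the transition state of the substituted carbon at terminal nitrogen path, -0.17 e, is more positive than that at the transition state of the substituted carbon at substituted nitrogen path, -0.21 e. And what of the two products, the ring isomers drawn above? The reaction energy in electronic energy between the separate, relaxed molecules of the two sides at ωB97M-V/def2-TZVP//B3LYP-D3(BJ)/def2-SVP in the gas phase on the substituted carbon at terminal nitrogen path, -32.2 kcal/mol, is lower than that on the substituted carbon at substituted nitrogen path, -28.6 kcal/mol. The barriers can be read once more, from the method that produced the structures: the barrier in electronic energy above the separated molecules at B3LYP-D3(BJ)/def2-SVP in the gas phase on the substituted carbon at substituted nitrogen path, 13.1 kcal/mol, is lower than that on the substituted carbon at terminal nitrogen path, 14.8 kcal/mol.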